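`COC[C@@H:4](C)[CH2:7][N+:9](C)(C)[O-:2]`

H4-O2 has to be made, and H4-C4 and C7-N9 have to be broken, in this reaction: `COC[C@@H:4](C)[CH2:7][N+:9](C)(C)[O-:2]>>COC[C:4](C)=[CH2:7].C[N:9](C)[OH:2]`. As drawn, from left to right, this step is a Cope elimination. The reactant `COC[C@@H:4](C)[CH2:7][N+:9](C)(C)[O-:2]` is an amine oxide. N9 carries two methyl groups, O2 and the methylene carbon C7, and is drawn with a formal positive charge; O2 is bonded to N9 alone and is drawn with a formal negative charge. C7 is joined to C4, a stereocentre with four different partners: H4, C7, a methyl group and a methoxymethyl group. O2 lies three bonds from C4, along the chain through N9 and C7. H4 passes from C4 to O2, C7-N9 breaks in the same step, and C4-C7 rises to a double bond. The products are the alkene `[CH2:7]=[C:4](C)COC`, with C7 as its methylene end and the methyl and methoxymethyl groups on C4, and the hydroxylamine `C[N:9](C)[OH:2]`, in which N9 is neutral and O2 bears the former H4. C4 is no longer a stereocentre in the alkene. Barriers are heights above the reactant at its lowest located minimum; the geometries are those optimised in the gas phase, and a solvent model enters by single-point energies on them; the level is B3LYP-D3(BJ)/def2-SVP throughout, and the kind of energy is electronic. The barrier of this step is 24.5 kcal/mol in a conductor-like polarizable continuum model of acetonitrile, 23.3 kcal/mol in the SMD (solvation model based on density) continuum model of acetonitrile: a change of -1.2 kcal/mol. Taking the 64 counted steps of the class together, the barrier shifts by a median of -1.2 kcal/mol, in eight of ten steps by -1.6 kcal/mol to -0.8 kcal/mol; this step, itself counted, lies within that span. If a further step of this class is in question, its barrier in the conductor-like model of acetonitrile less 1.2 kcal/mol stands for the one in the SMD model of acetonitrile, the margin being 0.4 kcal/mol (so far does the span reach from its median); what the margin covers is the shift's spread among the counted steps, not a model's error. For the step at hand, 24.5 kcal/mol less 1.2 kcal/mol gives 23.3 kcal/mol, the very value computed in the SMD model of acetonitrile, to the tenth; with nothing taken off the gap would be 1.2 kcal/mol. On the same geometries the more reliable ωB97M-V/def2-TZVP puts this step's gas-phase barrier 9.8 kcal/mol higher than B3LYP-D3(BJ)/def2-SVP does.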